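`[C-:3]#[O+:7].[H]/N=[CH:1]\[O:2]O`

Two bonds have to be made, C3-C1 and C3-O2, and one has to be given up, C1-O2. The carbon atom C3 of carbon monoxide, `[C-:3]#[O+:7]`, carries only its partner O7. In the second molecule, `[H]/N=[CH:1]\[O:2]O`, the imine carbon C1 is joined to O2, and O2 in turn holds the hydroxyl oxygen of the hydroperoxy group. In the product `[H]/N=[CH:1]\[C:3](=[O:7])[O:2]O` the atom C3 stands between C1 and O2, and O7 has become the oxygen of a carbonyl group. The step is thus an insertion of one carbon atom into a carbon-oxygen single bond. At the saddle point C1, O2 and C3 make up a three-membered ring of reacting atoms, while O7 stays outside that ring, bound to C3 alone.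

The structures of the saddle point and of the minima on both sides were optimised at B3LYP-D3(BJ)/def2-SVP; every other level enters as a single point on those structures. How high is the barrier of this insertion? How does that number differ among the levels applied to this saddle point? The convention comes before any energy: the level is B3LYP-D3(BJ)/def2-SVP in the gas phase and the energies are given in electronic energy, unless something else is named; a barrier is counted from the separated molecules.

For the insertion of C3 the calculation finds that, keeping the structures of the saddle point and of the minima on both sides as B3LYP-D3(BJ)/def2-SVP gave them, the barrier in electronic energy above the separated molecules in the gas phase is 54.0 kcal/mol at B3LYP-D3(BJ)/def2-SVP, 56.8 kcal/mol at B3LYP/def2-SVP and 63.9 kcal/mol at ωB97M-V/def2-TZVP.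

The differences are then set against the level of the geometry, one level at a time. With the same basis set kept, going from B3LYP-D3(BJ)/def2-SVP to B3LYP/def2-SVP//B3LYP-D3(BJ)/def2-SVP, in electronic energy in the gas phase, raises the barrier, counted from the separated molecules, by 2.8 kcal/mol. For the remaining level, going from B3LYP-D3(BJ)/def2-SVP to ωB97M-V/def2-TZVP//B3LYP-D3(BJ)/def2-SVP, in electronic energy in the gas phase, raises the barrier, counted from the separated molecules, by 9.9 kcal/mol.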